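`C/[N:5]=[C:9](\C(F)(F)F)[O:2][c:3]1ccc(-c2ccoc2)cc1`

Student: How does the aryl ring get from oxygen to nitrogen in this molecule, and how high is the climb?

Tutor: Begin with what sits around the reacting atoms in the drawing. C9 carries the trifluoromethyl group and is joined to O2 by a single bond and to N5 by a double bond. N5 carries a methyl group. O2 links C9 to C3, a carbon of a benzene ring that has a furan ring at the para position. Here is the step as drawn: `C/[N:5]=[C:9](\C(F)(F)F)[O:2][c:3]1ccc(-c2ccoc2)cc1>>C[N:5]([C:9](C(F)(F)F)=[O:2])[c:3]1ccc(-c2ccoc2)cc1`. As drawn, from left to right, this step is a Chapman rearrangement.

Reading the two sides, C3-N5 forms and C3-O2 breaks. In the drawing, O2-C9 rises to a double bond and C9-N5 drops to a single bond.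

From the structures alone, one would expect N5 to attack C3 and C3-O2 to break in one event. The forecaster reasoned that the imine geometry would hamper that attack, which is mistaken as far as the configuration goes: the drawn E imine already has the lone pair of N5 on the same side as the aryloxy group. The forecaster argued that the trifluoromethyl group would lower the nucleophilicity of N5. The forecaster reasoned that the ring would offer no nitro or cyano group to carry negative charge. The forecaster judged the barrier from these points. The new carbonyl should pull the transition state earlier, and the constrained geometry should keep it near the middle, so the forecaster concluded that it would be central. The forecaster reasoned that the attack at C3 would resemble a nucleophilic aromatic substitution. C3-N5 should therefore change before C3-O2. The forecaster concluded that no intermediate would form and that the path would run in one stage.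

Now let us walk along the path in the calculation. Barriers are counted from the minimum at the reactant end of the path; unless something else is named they are given in electronic energy, in the gas phase, at B3LYP-D3(BJ)/def2-SVP, and by bond order is meant the Wiberg bond order in the IAO basis.

Look at C3-N5 and C3-O2: at 4% of the stretch of the path in which the bonds change the electronic energy at B3LYP-D3(BJ)/def2-SVP in the gas phase is 21.9 kcal/mol above the minimum at the reactant end of the path, with C3-N5 at 2.24 Å (bond order 0.06), C3-O2 at 1.46 Å (0.89).

Where does the transition state lie? The transition state comes at 47% of the stretch of the path in which the bonds change. The blind forecast that the transition state would be central holds: judged by how far the bond changes have come, the transition state is central.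

At the top of the path stands a 43.7 kcal/mol barrier in electronic energy above the minimum at the reactant end of the path at B3LYP-D3(BJ)/def2-SVP in the gas phase. Beside it stands a 45.4 kcal/mol barrier in electronic energy above the minimum at the reactant end of the path at ωB97M-V/def2-TZVP//B3LYP-D3(BJ)/def2-SVP in the gas phase. The blind forecast of 40.0 kcal/mol for the barrier in electronic energy above the minimum at the reactant end of the path at B3LYP-D3(BJ)/def2-SVP in the gas phase came out 3.7 kcal/mol too low.

Do C3-N5 and C3-O2 change together or one after the other? C3-N5 reaches half of its change at 49% of the stretch of the path in which the bonds change, and C3-O2 reaches half of its change at 48% of that stretch. C3-O2 and C3-N5 are about equally far along at the transition state. On the sequence of the two bonds, the blind forecast that C3-N5 would change before C3-O2 along the path stays open: the calculation does not settle it.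

Now return to C3-N5 and C3-O2 on the far side of the barrier: at 100% of the stretch of the path in which the bonds change the electronic energy at B3LYP-D3(BJ)/def2-SVP in the gas phase is 6.0 kcal/mol above the minimum at the reactant end of the path, with C3-N5 at 1.54 Å (bond order 0.92), C3-O2 at 2.24 Å (0.04).

At 100% of that stretch the path is not yet at its end: the energy there lies 25.3 kcal/mol above the minimum at the product end of the path. For the whole step the calculation gives a reaction energy in electronic energy between the minima at the two ends of the path at B3LYP-D3(BJ)/def2-SVP in the gas phase that comes to -19.3 kcal/mol. The blind forecast that the path would run in one stage holds: the path runs in one stage.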